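`CO[c:8]1[cH:2][cH:4]o[cH:3]1.COC[CH:5]=[O:9]`

Two bonds have to be made: C3-C5 forms between a ring carbon of the furan and the carbonyl carbon of the aldehyde, and C4-O9 forms between the ring carbon on the far side of the furan oxygen and the carbonyl oxygen. Around the furan ring, C3-C8 drops to a single bond, C2-C4 drops to a single bond and C8-C2 rises to a double bond. In the aldehyde, C5-O9 drops to a single bond. Nothing comes off: every atom of the two molecules ends up in the product.

The furan here is `CO[c:8]1[cH:2][cH:4]o[cH:3]1`, a five-membered ring of four carbons and one oxygen, with a methoxy group as its one substituent. That group stands on C8, which is bonded to C3 and C2. C3 and C4 each carry a hydrogen and are each bonded to the ring oxygen, and C2 carries a hydrogen and lies between C8 and C4. The aldehyde is `COC[CH:5]=[O:9]`. Its carbonyl carbon C5 carries a hydrogen and a methoxymethyl group. At the transition state the reacting atoms form a ring of six atoms, and the approach is endo.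

The product is `COC[C@@H:5]1[C@H:3]2O[C@H:4]([CH:2]=[C:8]2OC)[O:9]1`. Its new ring runs through C3, C8, C2, C4, O9 and C5, and back to C3. The old furan oxygen stays bonded to C3 and C4 and now bridges that ring, with C3 and C4 as the bridgehead carbons. The methoxy group stays on C8, now an alkene carbon. The methoxymethyl group stays on C5, now a ring carbon bonded to O9 and C3.

33 reactions that we have computed ourselves make up a card of this reaction's class: each, as drawn, a hetero-Diels-Alder reaction of a diene with a heterodienophile, each with a path that joins its two ends; all of them are computed here along the path that takes the endo approach, and pair a furan with an aliphatic aldehyde. At ωB97M-V/def2-TZVP//B3LYP-D3(BJ)/def2-SVP in the gas phase, all energies are electronic; a barrier counts from the separated molecules. The card's barriers have a median of 26.1 kcal/mol; eight of ten lie between 14.3 kcal/mol and 28.6 kcal/mol. The card's test on itself: each member is left out in turn and given the median of the others; the mean absolute error is 4.6 kcal/mol, and 42% of the estimates lie within two kcal/mol. For this reaction the estimate, the median of the other members, is 26.3 kcal/mol. Its calculated barrier is 16.4 kcal/mol. This barrier lies inside the span in which eight of ten of the card's barriers lie. The estimate missed by 9.9 kcal/mol, too high; that is larger than the card's mean error of 4.6 kcal/mol. At the saddle point, C3-C5: between 1.83 Å and 1.95 Å in eight of ten of the card's reactions, 1.88 Å by the card's estimate, 1.83 Å in the calculation; C4-O9: between 1.90 Å and 2.07 Å in eight of ten of the card's reactions, 1.97 Å by the card's estimate, 2.05 Å in the calculation. By how far its bonds have changed, this is a central transition state.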